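`C[Si](C)(C)[C@@H:4]1[C:7](=O)[CH:2]=[C:6]1c1ccncc1`

Question: what does the step below do to its atoms and bonds, and where does it stand among the steps of its class?

A trimethylsilyl group and a hydrogen sit on C4, a carbonyl oxygen sits on C7, a hydrogen sits on C2, and a pyridyl group sits on C6, attached through the ring carbon opposite the ring nitrogen. The reaction as drawn is `C[Si](C)(C)[C@@H:4]1[C:7](=O)[CH:2]=[C:6]1c1ccncc1>>C[Si](C)(C)/[CH:4]=[C:6](/c1ccncc1)[CH:2]=[C:7]=O`. As drawn, from left to right, this step is an electrocyclic ring opening of a cyclobutenone to a vinylketene.

The reactant is a four-membered carbon ring that holds a ketone and one double bond. Its ring runs from C4 to C7, on to C2, on to C6 and back to C4, with the double bond between C2 and C6. The carbonyl carbon C7 therefore has the silyl-bearing carbon C4 as one ring neighbour and the alkene carbon C2 as the other. The product is an open chain of the same four carbons, running C4, C6, C2, C7, with the silyl group at one end and the ketene oxygen at the other.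

C7-C4 breaks, and this opens the ring. On the product side, no pair of atoms is newly bonded. C6-C4 rises to a double bond. C2-C6 drops to a single bond. C7-C2 rises to a double bond, which gives C7 two double bonds, one to C2 and one to oxygen. C6 is now the branch point of the chain, joined to C4, C2 and the pyridyl ring. C4 is a stereocentre in the reactant; in the product it is an alkene carbon, with the silyl group drawn across the double bond from the pyridyl group.

A reaction energy is the difference between the reactant and the product, each at its lowest located minimum; the comparison is of electronic energies in the gas phase; the geometries come from B3LYP-D3(BJ)/def2-SVP and stay the same at both levels. At B3LYP-D3(BJ)/def2-SVP this step's reaction energy is 1.1 kcal/mol; at ωB97M-V/def2-TZVP it is 1.9 kcal/mol: a shift of +0.8 kcal/mol. For this class (919 counted steps), the median shift is +2.6 kcal/mol and eight of ten fall between +1.2 kcal/mol and +4.1 kcal/mol; among those counted, this step lies under that span. As to a further step of the class, add 2.6 kcal/mol to the value at B3LYP-D3(BJ)/def2-SVP, and the result estimates that step's reaction energy at ωB97M-V/def2-TZVP, with a margin of 1.5 kcal/mol, as far as that span reaches from the median; such a margin covers the move from one level to the other and says nothing of the error left at the second. Applied to this step, the rule turns 1.1 kcal/mol into 3.7 kcal/mol (plus 2.6 kcal/mol); the value computed at ωB97M-V/def2-TZVP is 1.9 kcal/mol, a gap of 1.8 kcal/mol, outside the margin.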